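Take this step, drawn with its atom labels: `Cc1ccc([C:5]2=[CH:2][CH2:3][O:4][C:1](=O)[CH2:7]2)cc1>>Cc1ccc([C:5]([CH:2]=[CH2:3])=[CH2:7])cc1.O=[C:1]=[O:4]`. As drawn, from left to right, this step is a retro-hetero-Diels-Alder loss of carbon dioxide from a 3,6-dihydro-2-pyranone to a diene.

Which bonds have to break? Two: C7-C1 and C3-O4. And which are new on the product side? None joins atoms that were apart. C7-C5 rises to a double bond, C2-C3 rises to a double bond, O4-C1 rises to a double bond, and C5-C2 drops to a single bond. What are you looking at on the left? The reactant `Cc1ccc([C:5]2=[CH:2][CH2:3][O:4][C:1](=O)[CH2:7]2)cc1` is one molecule, and its ring has six members and holds an ester group. On the right you have two molecules. One is the diene `[CH2:3]=[CH:2][C:5](=[CH2:7])c1ccc(C)cc1`, with C7 and C3 as its two methylene ends and C5 and C2 in the middle. The other is carbon dioxide, `O=[C:1]=[O:4]`, made of C1, O4 and the carbonyl oxygen of the ester. What sits at the reacting atoms? C5 carries a phenyl ring with a methyl group para to it. C2 carries one hydrogen. C3 and C7 carry two hydrogens each.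

A reaction energy is the difference between the separate, relaxed molecules of the two sides; all energies are electronic energies in the gas phase; the geometries come from B3LYP-D3(BJ)/def2-SVP and stay the same at both levels. At B3LYP-D3(BJ)/def2-SVP this step's reaction energy is 4.5 kcal/mol; at B3LYP-D3(BJ)/def2-TZVP it is -2.0 kcal/mol; the shift is -6.5 kcal/mol; the two levels give the reaction energy opposite signs. For this class (492 counted steps), the median shift is -6.4 kcal/mol, with eight of ten between -7.1 kcal/mol and -5.9 kcal/mol; among those counted, this step lies inside that span. For a further step of this class, take 6.4 kcal/mol off its reaction energy at B3LYP-D3(BJ)/def2-SVP to estimate the one at B3LYP-D3(BJ)/def2-TZVP, with a margin of 0.7 kcal/mol, as far as that span reaches from the median; the margin is on the shift between the two levels alone, not on how accurate either level is. Worked on this step, 4.5 kcal/mol less 6.4 kcal/mol makes -1.9 kcal/mol, where B3LYP-D3(BJ)/def2-TZVP gives -2.0 kcal/mol, a gap of 0.1 kcal/mol, inside the margin. On the same geometries ωB97M-V/def2-TZVP gives this step a reaction energy of +3.1 kcal/mol. Whether the step is uphill or downhill therefore depends on the level.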